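`C[C:8]1(C)[CH:5]=[C:2](c2ccc([N+](=O)[O-])cc2)[CH:6]=[CH:4][S:3]1>>C[C:8](C)=[CH:5]/[C:2](c1ccc([N+](=O)[O-])cc1)=[CH:6]\[CH:4]=[S:3]`

`C[C:8]1(C)[CH:5]=[C:2](c2cc(F)cc(F)c2)[CH:6]=[CH:4][S:3]1>>C[C:8](C)=[CH:5]/[C:2](c1cc(F)cc(F)c1)=[CH:6]\[CH:4]=[S:3]`

The two reactions shown share their class: either one, taken from left to right as drawn, is a six-electron ring opening of a 2H-thiopyran, in which the bond from sulfur to the saturated ring carbon breaks, to an open-chain thiocarbonyl compound with a cis middle double bond.

The 4-nitrophenyl member and the 3,5-difluorophenyl member share one drawn core. The left-hand side of each is a ring of six atoms, one of them sulfur. Read round that ring from the sulfur S3, the atoms are C4, C6, C2, C5 and C8, and C8 is the saturated carbon that bears two methyl groups. The right-hand side of each is an open chain that runs from C8 through C5, C2, C6 and C4 to S3, with the thiocarbonyl group at the C4 and S3 end.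

The drawn changes are alike in both members. S3-C8 breaks. S3-C4 rises to a double bond, as do C8-C5 and C2-C6. C5-C2 drops to a single bond, and so does C6-C4.

The one group that is changed is the aryl group on C2. In the 4-nitrophenyl member it is a benzene ring with a nitro group opposite the point of attachment. In the 3,5-difluorophenyl member it is a benzene ring with two fluorine atoms, each separated from the point of attachment by one ring carbon. The aryl group stands on C2 on both sides, and C2 is an end of both C5-C2 and C2-C6. C2 lies two bonds from C8 and three from S3. The nitro group and the fluorine atoms lie further off, out on the aryl ring.

Lower means further towards the negative; at 1.0 kcal/mol or less apart, two reaction energies are too close to call; the reaction energies compared come from the single level B3LYP-D3(BJ)/def2-SVP, for the gas phase; structures are not part of the comparison: reactants and products are those of B3LYP-D3(BJ)/def2-SVP, and so are the harmonic frequencies; either member's reaction energy is a difference between the reactant and the product, each at its lowest located minimum: right-hand side less left-hand side; the conditions behind a free energy are an ideal gas at 1 atm for each molecule, and 298.15 K.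

The 4-nitrophenyl member's reaction energy in electronic energy amounts to 15.4 kcal/mol, the 3,5-difluorophenyl member's to 13.2 kcal/mol, so that the 3,5-difluorophenyl member lies 2.2 kcal/mol lower.

For the reaction energy in free energy the calculation returns 12.5 kcal/mol for the 4-nitrophenyl member and 10.7 kcal/mol for the 3,5-difluorophenyl member; the 3,5-difluorophenyl member's reaction energy is the lower of the two, by 1.8 kcal/mol.

The difference, the 3,5-difluorophenyl member's reaction energy less the 4-nitrophenyl member's, is itself a reaction energy: that of a formal exchange, the 3,5-difluorophenyl member's reaction run forwards and the 4-nitrophenyl member's run backwards.

From electronic energy to free energy, -2.9 kcal/mol is the shift of the 4-nitrophenyl member's reaction energy and -2.5 kcal/mol that of the 3,5-difluorophenyl member's; the difference between the two changes by 0.4 kcal/mol, from -2.2 kcal/mol to -1.8 kcal/mol.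

For 222 pairs from 205 reactions of the class, 0.3 kcal/mol is the median size of a difference's change, 2.8 kcal/mol that of a reaction energy's shift; in eight pairs out of ten the change is 0.6 kcal/mol or less; of 181 pairs with a lower member in electronic energy, that member is still the lower in free energy in 171, the other one in none, and the call is too close in 10; this pair was itself counted.

For one more pair from the class, the difference in electronic energy is kept as the estimate in free energy, with 0.6 kcal/mol either way covering eight cases out of ten; of the 181 ranked pairs the ranking survives in 171; one reaction energy alone shifts by 2.8 kcal/mol in the median, at least double the 0.3 kcal/mol of a difference; agreement between the two settings is counted; the accuracy of the harmonic treatment is a separate matter.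

This pair: a change of 0.4 kcal/mol in the difference, within the 0.6 kcal/mol that covers eight pairs in ten; the ranking is the same both times: the 3,5-difluorophenyl member lies lower in electronic energy and in free energy.

How often such an estimate holds was counted on some computed cases of the class; for further cases it may hold less often.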